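`O=[S:2]1(=O)[CH2:8][C:1](Cl)=[CH:3][C@H:9]1c1ccccc1`

What changes in the loss of sulfur dioxide from these rings when the group on C1 is swapped?

Let us take it step by step. The one position that varies is C1, and four groups are tried there: chloro in `O=[S:2]1(=O)[CH2:8][C:1](Cl)=[CH:3][C@H:9]1c1ccccc1`, 2-furyl in `O=[S:2]1(=O)[CH2:8][C:1](c2ccco2)=[CH:3][C@H:9]1c1ccccc1`, fluoro in `O=[S:2]1(=O)[CH2:8][C:1](F)=[CH:3][C@@H:9]1c1ccccc1` and trifluoromethyl in `O=[S:2]1(=O)[CH2:8][C:1](C(F)(F)F)=[CH:3][C@H:9]1c1ccccc1`. Each of these is a five-membered ring made of one sulfur and four carbons. The sulfur, S2, carries two oxygens. Going round from it we meet the methylene carbon C8, then C1, then C3, joined to C1 by a double bond, then C9, which bears a phenyl group and closes back onto S2.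

All four members share one reaction, written here for the chloro member: `O=[S:2]1(=O)[CH2:8][C:1](Cl)=[CH:3][C@H:9]1c1ccccc1>>O=[S:2]=O.Cl[C:1](=[CH2:8])/[CH:3]=[CH:9]/c1ccccc1`. Two bonds break, C8-S2 and C9-S2, and sulfur leaves with both its oxygens. The four carbons stay in one chain, where C8-C1 rises to a double bond, C3-C9 rises to a double bond and C1-C3 drops to a single bond.

Where, then, does the varied group sit? C1 carries no bond to S2. It is joined directly to C8, one end of a breaking bond, and it reaches C9, one end of the other breaking bond, through C3. As drawn, the four fall into two pairs. In the chloro and fluoro members a halogen atom sits directly on C1. In the 2-furyl and trifluoromethyl members a carbon atom sits there. For 2-furyl that carbon belongs to a five-membered ring holding one oxygen; for trifluoromethyl it carries three fluorine atoms.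

Three questions now stand open. How high is the climb to the transition state? How far have the two bonds to sulfur gone at that point? And what else changes along with the barrier?

What follows is electronic energy at ωB97M-V/def2-TZVP on geometries from B3LYP-D3(BJ)/def2-SVP in the gas phase wherever nothing else is named, with each barrier counted from the reactant at its lowest located minimum. The lowest barrier in electronic energy above the reactant at its lowest located minimum at ωB97M-V/def2-TZVP//B3LYP-D3(BJ)/def2-SVP in the gas phase in the series is 28.0 kcal/mol, for the fluoro member. Next, the barrier in electronic energy above the reactant at its lowest located minimum at ωB97M-V/def2-TZVP//B3LYP-D3(BJ)/def2-SVP in the gas phase for the chloro member, 29.2 kcal/mol, and that for the 2-furyl member, 30.0 kcal/mol, are about the same. The remaining ring comes with a barrier for the trifluoromethyl member of 30.4 kcal/mol in electronic energy above the reactant at its lowest located minimum at ωB97M-V/def2-TZVP//B3LYP-D3(BJ)/def2-SVP in the gas phase. Across the four, the calculation gives a range of 2.4 kcal/mol between the lowest and the highest value of the barrier in electronic energy above the reactant at its lowest located minimum at ωB97M-V/def2-TZVP//B3LYP-D3(BJ)/def2-SVP in the gas phase in the series.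

Now the saddle point itself. Bond orders are Wiberg bond orders in the IAO basis, at B3LYP-D3(BJ)/def2-SVP. The transition state is central in all four members. Start at the methylene end of the ring: in rising order of the length of C8-S2 at the transition state: the 2-furyl member, 2.04 Å; the chloro member, 2.13 Å, and the fluoro member, 2.13 Å, about the same; the trifluoromethyl member, 2.18 Å. Counted by bond order, in rising order of the share of its change in bond order that C8-S2 has made at the transition state: the 2-furyl member, 31%; the chloro member, 39%, and the fluoro member, 40%, and the trifluoromethyl member, 43%, about the same.

Then the end that bears the phenyl group. There, C9-S2 stands at 60% of its change in bond order at the transition state of the fluoro member, and C9-S2 stands at 63% of its change in bond order at the transition state of the chloro member. For the other two rings, C9-S2 stands at 65% of its change in bond order at the transition state of the 2-furyl member, and C9-S2 stands at 66% of its change in bond order at the transition state of the trifluoromethyl member. Ring by ring, C9-S2 is further along than C8-S2 at the transition state of the fluoro member, and C9-S2 is further along than C8-S2 at the transition state of the chloro member. In the remaining pair, at the transition state of the 2-furyl member, C9-S2 is further along than C8-S2, and at the transition state of the trifluoromethyl member, C8-S2 is less advanced than C9-S2.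

Does the barrier go along with the C8-S2 distance at the transition state?

Among the four members, in two of the three pairs that differ in both, the lower barrier in electronic energy above the reactant at its lowest located minimum at ωB97M-V/def2-TZVP//B3LYP-D3(BJ)/def2-SVP in the gas phase goes with the shorter C8-S2 distance at the transition state, in the other one with the longer: the two do not go one way together; in one further pair the barrier differs though that distance does not.

Now the reaction energies. In rising order of the reaction energy in electronic energy between the separate, relaxed molecules of the two sides at ωB97M-V/def2-TZVP//B3LYP-D3(BJ)/def2-SVP in the gas phase: the fluoro member, 10.6 kcal/mol; the chloro member, 12.7 kcal/mol; the trifluoromethyl member, 14.4 kcal/mol; the 2-furyl member, 17.7 kcal/mol.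

Does the reaction energy go along with the barrier here?

Among the four members, in every pair that differs in both, the lower barrier in electronic energy above the reactant at its lowest located minimum at ωB97M-V/def2-TZVP//B3LYP-D3(BJ)/def2-SVP in the gas phase goes with the lower reaction energy between the separate, relaxed molecules of the two sides.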